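`C/[N+:4]([CH2-:7])=[CH:1]/C#N.COC[C:8]#[CH:3]`

Look at the one thing that differs between these two structures: the group on C8 of the alkyne. In one member it is methoxymethyl, `C#CCOC`, and in the other it is cyano, `C#CC#N`. The partner `[CH2-]/[N+](C)=C\C#N` is common to both. Written with labels, the two reactions are `C/[N+:4]([CH2-:7])=[CH:1]/C#N.COC[C:8]#[CH:3]>>COC[C:8]1=[CH:3][CH2:7][N:4](C)[C@@H:1]1C#N` and `C/[N+:4]([CH2-:7])=[CH:1]/C#N.N#C[C:8]#[CH:3]>>C[N:4]1[CH2:7][CH:3]=[C:8](C#N)[C@H:1]1C#N`.

Where does the group sit, relative to the reacting atoms? Directly on one of them. You can read that off the drawing: C1-C8 forms at the carbon that carries the group, and C7-C3 forms at the other end of the triple bond. The product `COCC1=CCN(C)[C@@H]1C#N` holds a five-membered ring.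

So what is open? Does the group on C8 touch the barrier? Does it touch the bond it sits on, or the other new bond as well? What happens to the charges on the reacting carbons?

Take the energies now: the level is ωB97M-V/def2-TZVP//B3LYP-D3(BJ)/def2-SVP in the gas phase and the energies are given in electronic energy, unless something else is named; a barrier is counted from the separated molecules. How high is the barrier in each member? Setting the two beside each other, from the cyano member to the methoxymethyl member the barrier in electronic energy above the separated molecules at ωB97M-V/def2-TZVP//B3LYP-D3(BJ)/def2-SVP in the gas phase goes up by 1.1 kcal/mol, from 0.2 kcal/mol to 1.3 kcal/mol. A second pair of barriers comes from the method that gave the geometries: the barrier in electronic energy above the separated molecules at B3LYP-D3(BJ)/def2-SVP in the gas phase for the cyano member, -3.2 kcal/mol, is lower than that for the methoxymethyl member, -1.2 kcal/mol.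

Now turn to the two transition states. From here on, by bond order is meant the Wiberg bond order in the IAO basis, by charge the IAO charge, at B3LYP-D3(BJ)/def2-SVP. Start with the bond at the carbon that carries the group: C1-C8 has covered 17% of the way to its product bond order at the transition state of the methoxymethyl member, and C1-C8 has covered 12% of the way to its product bond order at the transition state of the cyano member. And the other new bond, at C3? The share of its change in bond order that C7-C3 has made at the transition state of the cyano member, 23%, and that at the transition state of the methoxymethyl member, 25%, are about the same. Where on the path do these structures stand? The transition state is early in both members. And where does the step end? For the two products, the reaction energy in electronic energy between the separate, relaxed molecules of the two sides at ωB97M-V/def2-TZVP//B3LYP-D3(BJ)/def2-SVP in the gas phase for the cyano member, -78.1 kcal/mol, and that for the methoxymethyl member, -78.7 kcal/mol, are about the same.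

Next, you look at the charges on the carbons of the new bonds. Take C8, the carrier of the group: the charge on C8 at the transition state of the cyano member, -0.09 e, is more negative than that at the transition state of the methoxymethyl member, -0.06 e. Its partner in the new bond is C1, and the charge on C1 at the transition state of the cyano member, -0.18 e, is more positive than that at the transition state of the methoxymethyl member, -0.22 e. Then comes C3, at the other end of the triple bond: the charge on C3 at the transition state of the methoxymethyl member, -0.26 e, is more negative than that at the transition state of the cyano member, -0.17 e.

Does the charge on C3 go along with the barrier in this pair?

In this pair the lower barrier in electronic energy above the separated molecules at ωB97M-V/def2-TZVP//B3LYP-D3(BJ)/def2-SVP in the gas phase goes with the less negative charge on C3 at the transition state.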